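What can be trusted before any energy is in hand? The drawing, so start there. The reactant `N#Cc1cccc(-c2cccc([C:1]3=[CH:8][C:5](=[O:10])[C:7](=[O:6])[O:9]3)c2)c1` holds a five-membered ring of C1, C8, C5, C7 and O9. C1 carries a benzene ring, and that ring carries a second benzene ring with a cyano group on it. C1 is double-bonded to C8, and C8 bears one hydrogen. C5 holds the carbonyl oxygen O10 and C7 holds the carbonyl oxygen O6. O9 links C7 back to C1, so C7 has C5 and O9 as its ring neighbours.

The step as drawn is `N#Cc1cccc(-c2cccc([C:1]3=[CH:8][C:5](=[O:10])[C:7](=[O:6])[O:9]3)c2)c1>>N#Cc1cccc(-c2cccc([C:1]([CH:8]=[C:5]=[O:10])=[O:9])c2)c1.[C-:7]#[O+:6]`. The step drawn here, read from left to right, is a loss of carbon monoxide from a furan-2,3-dione to an alpha-oxoketene.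

What has to change for that to happen? C7 leaves with O6, so O9-C7 and C7-C5 break. O9-C1 rises to a double bond, C8-C1 drops to a single bond, C5-C8 rises to a double bond, and C7-O6 rises to a triple bond. Where do the figures for this change come from? The saddle point and the minima on both sides were optimised at B3LYP-D3(BJ)/def2-SVP in the gas phase, and every other level here is a single point on those geometries. Two questions stay open. How high is the barrier, and how much of any figure quoted for it belongs to the level?

An energy means nothing until its terms are stated, and here barriers are counted from the reactant at its lowest located minimum; unless something else is named they are given in electronic energy, in the gas phase, at B3LYP-D3(BJ)/def2-SVP. A sceptic takes the levels one at a time and asks what each does to the barrier of this one saddle point. Set against B3LYP-D3(BJ)/def2-SVP, B3LYP/6-31G(d)//B3LYP-D3(BJ)/def2-SVP moves the barrier, counted from the reactant at its lowest located minimum, by 0.7 kcal/mol, which counts as about the same, both in electronic energy in the gas phase. The next level faces the same test. Set against B3LYP-D3(BJ)/def2-SVP, B3LYP-D3(BJ)/6-31G(d)//B3LYP-D3(BJ)/def2-SVP moves the barrier, counted from the reactant at its lowest located minimum, by 0.9 kcal/mol, which counts as about the same, both in electronic energy in the gas phase.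

A shift is a difference, and the barriers themselves still have to be seen. The calculation puts the starting figure at a barrier of 28.0 kcal/mol in electronic energy above the reactant at its lowest located minimum at B3LYP-D3(BJ)/def2-SVP in the gas phase. The first single point returns a barrier of 27.4 kcal/mol in electronic energy above the reactant at its lowest located minimum at B3LYP/6-31G(d)//B3LYP-D3(BJ)/def2-SVP in the gas phase. The second brings a barrier of 27.1 kcal/mol in electronic energy above the reactant at its lowest located minimum at B3LYP-D3(BJ)/6-31G(d)//B3LYP-D3(BJ)/def2-SVP in the gas phase. The remaining single point comes out with a barrier of 29.1 kcal/mol in electronic energy above the reactant at its lowest located minimum at ωB97X-D/6-311+G(d,p)//B3LYP-D3(BJ)/def2-SVP in the gas phase.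

Now the reaction energies, with `N#Cc1cccc(-c2cccc(C(=O)C=C=O)c2)c1` and `[C-]#[O+]` on the right-hand side. What does each level say of the two sides of the step? The geometry's own level yields a reaction energy of 21.9 kcal/mol in electronic energy between the separate, relaxed molecules of the two sides at B3LYP-D3(BJ)/def2-SVP in the gas phase. The first single point returns a reaction energy of 19.1 kcal/mol in electronic energy between the separate, relaxed molecules of the two sides at B3LYP/6-31G(d)//B3LYP-D3(BJ)/def2-SVP in the gas phase. The second brings a reaction energy of 22.2 kcal/mol in electronic energy between the separate, relaxed molecules of the two sides at B3LYP-D3(BJ)/6-31G(d)//B3LYP-D3(BJ)/def2-SVP in the gas phase. The remaining one comes out with a reaction energy of 15.5 kcal/mol in electronic energy between the separate, relaxed molecules of the two sides at ωB97X-D/6-311+G(d,p)//B3LYP-D3(BJ)/def2-SVP in the gas phase.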